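What sits on the atoms that react in `N#CC[C:2]1=[CH:5]CCC[C@H:9]1[N:3]=[N+:6]=[N-:7]>>N#CC[C:2]1=[CH:9]CCC[C@@H:5]1[N:7]=[N+:6]=[N-:3]`? C9 carries one hydrogen and the azide group, bound through N3. Its ring neighbour C2 carries a cyanomethyl group and is joined by a double bond to C5, which bears one hydrogen. Three methylene groups link C5 to C9 and complete a six-membered carbon ring.

The step drawn here, read from left to right, is a [3,3]-sigmatropic shift of an allylic azide (Winstein rearrangement). The two sides of this step are mirror images of one molecule, which a drawing without stereo marks does not show: the step is degenerate.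

Which bonds change, and between which atoms? N7, the terminal nitrogen of the azide group with the formal negative charge, bonds to C5: N7-C5 forms. N3-C9 breaks. C2-C5 drops to a single bond, and C9-C2 rises to a double bond.

What is new in the product? In `N#CC[C:2]1=[CH:9]CCC[C@@H:5]1[N:7]=[N+:6]=[N-:3]`, C5 bears the azide group beside its hydrogen, C9 is a doubly bonded ring carbon with one hydrogen, and N3 is the terminal nitrogen with the formal negative charge.

Geometries from B3LYP-D3(BJ)/def2-SVP; on them electronic energies in the gas phase, barriers from the reactant at its lowest located minimum.

Between B3LYP-D3(BJ)/def2-SVP and B3LYP-D3(BJ)/def2-TZVP this step's barrier moves by -2.4 kcal/mol: from 24.7 kcal/mol to 22.3 kcal/mol. In its class 141 steps are computed alike, median move -2.2 kcal/mol; the middle eight tenths reach from -2.7 kcal/mol to -1.6 kcal/mol: this step lies inside that span. The barrier at B3LYP-D3(BJ)/def2-TZVP of a next step computed alike is estimated by its barrier at B3LYP-D3(BJ)/def2-SVP with the class's median added, give or take 0.6 kcal/mol: the sum lay that near in eight of ten or more of the steps counted. Left as it stands, this step's 24.7 kcal/mol at B3LYP-D3(BJ)/def2-SVP lies 2.4 kcal/mol from its barrier at B3LYP-D3(BJ)/def2-TZVP; counting the median in, the sum is 22.5 kcal/mol, the distance 0.2 kcal/mol: within the allowance. The 141 steps counted do not include this step.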